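`C[C@@H:3](C(F)(F)F)[CH2:8][N+:9](C)(C)[O-:2]>>C[C:3](C(F)(F)F)=[CH2:8].C[N:9](C)[OH:2]`

`C[C@H:3](C=O)[CH2:8][N+:9](C)(C)[O-:2]>>C[C:3](C=O)=[CH2:8].C[N:9](C)[OH:2]`

The two reactions drawn here belong to one class: read from left to right, each is a Cope elimination.

The one change between the two structures is the group on C3: a trifluoromethyl group in the trifluoromethyl member, a formyl group in the formyl member. The rest of the skeleton is drawn alike. Each reactant is a tertiary amine oxide: N9 bears two methyl groups, the oxygen O2 and the methylene carbon C8, with a formal positive charge on N9 and a formal negative charge on O2. C8 is joined to C3, which also carries a methyl group and the hydrogen H3. In both reactions O2 takes up H3: the bond H3-O2 forms, the bond H3-C3 breaks, the bond C8-N9 breaks, and C3-C8 rises to a double bond. The changed group is attached directly to C3, an atom that loses its bond to H3. Both reactions give the same amine product, dimethylhydroxylamine, with the former H3 on O2 and N9 now neutral. The other product is an alkene with a methylene end at C8: C3 keeps its methyl group, along with the trifluoromethyl group in the trifluoromethyl member and the formyl group in the formyl member.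

Two barriers that lie 1.0 kcal/mol or less apart count as too close to call; each structure is optimised at B3LYP-D3(BJ)/def2-SVP, and the harmonic frequencies are computed on it at the same level; the barriers are given at B3LYP-D3(BJ)/def2-SVP, in the gas phase, all of them; either member's barrier starts from the reactant at its lowest located minimum; for the free energies every molecule counts as an ideal gas at 1 atm and 298.15 K.

The trifluoromethyl member's barrier stands at 15.8 kcal/mol and the formyl member's at 8.7 kcal/mol in electronic energy; the gap is 7.1 kcal/mol, and the lower barrier is the formyl member's.

The barriers in free energy are 11.2 kcal/mol for the trifluoromethyl member and 5.2 kcal/mol for the formyl member: the two lie 6.0 kcal/mol apart, and the formyl member has the lower barrier.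

The change from electronic energy to free energy moves the trifluoromethyl member's barrier by -4.6 kcal/mol and the formyl member's by -3.5 kcal/mol; taken as the formyl member's barrier less the trifluoromethyl member's, the gap is -7.1 kcal/mol in electronic energy and -6.0 kcal/mol in free energy, a move of 1.1 kcal/mol.

For the 65 pairs counted in this class, which 82 reactions make up, a gap moves by 0.9 kcal/mol in the median where a barrier moves by 4.5 kcal/mol (sizes alone), and by 1.5 kcal/mol or less in eight pairs of ten; 57 of the pairs have a gap that is called in electronic energy: in free energy the order is kept in 46 of these, turned round in none and too close to call in 11; the class's count takes in this pair too.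

If a further pair of this class is in question, the gap in electronic energy carries over to free energy as it is, within 1.5 kcal/mol in eight cases of ten; against a gap's 0.9 kcal/mol, a barrier's own median move is 4.5 kcal/mol: twice as much or more; the 1.5 kcal/mol comes from the spread of the gaps' moves and says nothing of the error of the harmonic treatment.

This pair's gap moves by 1.1 kcal/mol, within the allowance of 1.5 kcal/mol; and the order stands: the lower barrier is the formyl member's in electronic energy and in free energy.

How often such an estimate holds was counted on some computed cases of the class; for further cases it may hold less often.

On the same geometries the more reliable ωB97M-V/def2-TZVP gives electronic barriers of 23.5 kcal/mol for the trifluoromethyl member and 12.4 kcal/mol for the formyl member.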